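Draw the two partners and look at what sits on the reacting atoms. In the nitrone `C[C:1]1=[N+:2]([O-:8])CCC1`, carbon C1 carries a methyl group and belongs to a five-membered ring, and it is double-bonded to N2, which carries O8. In `[CH2:7]=[C:4](C)C`, the double bond joins C4, which carries two methyl groups, to C7, a bare methylene. Each end of the alkene can go to either end of the nitrone, so the partners can meet in two ways.

One way is the substituted carbon at oxygen path: `C[C:1]1=[N+:2]([O-:8])CCC1.C[C:4](C)=[CH2:7]>>C[C@@:1]12CCC[N:2]1[O:8][C:4](C)(C)[CH2:7]2`. Here C1-C7 and O8-C4 form, and the alkene carbon with the two methyl groups ends up on oxygen. The other way is the substituted carbon at carbon path: `C[C:1]1=[N+:2]([O-:8])CCC1.C[C:4](C)=[CH2:7]>>C[C@@:1]12CCC[N:2]1[O:8][CH2:7][C:4]2(C)C`. Here C1-C4 and O8-C7 form, and C1 and C4 end up bonded to each other, each carrying no hydrogen. On either path, C1-N2 drops to a single bond and C4-C7 drops to a single bond.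

The forecaster reasoned that the filled orbital of the alkene would lean toward C7. It reasoned that the empty orbital of the nitrone would be largest on C1. Matching those two ends should join C1 to C7 and O8 to C4, with positive character expected on C4, where two methyl groups should help it. The forecaster argued that a bond between C1 and C4 would be costly because both carbons would end up quaternary. Oxygen was thought to be small enough to attach to the substituted carbon easily. The forecaster expected that these two biases would reinforce each other. The forecaster expected that the substituted carbon at oxygen path would have the lower barrier, and that the gap between the two barriers would be clear.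

What follows is electronic energy at ωB97M-V/def2-TZVP on geometries from B3LYP-D3(BJ)/def2-SVP in the gas phase, with each barrier counted from the separated molecules, wherever nothing else is named. On the ordering of the paths, the blind forecast that the substituted carbon at oxygen path would have the lower barrier holds: the barrier in electronic energy above the separated molecules at ωB97M-V/def2-TZVP//B3LYP-D3(BJ)/def2-SVP in the gas phase on the substituted carbon at oxygen path, 15.5 kcal/mol, is lower than that on the substituted carbon at carbon path, 21.8 kcal/mol. The blind forecast of 4.0 kcal/mol for the gap by which the substituted carbon at oxygen path would lie below the other, both barriers taken in electronic energy above the separated molecules at ωB97M-V/def2-TZVP//B3LYP-D3(BJ)/def2-SVP in the gas phase, came out 2.3 kcal/mol too small.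

The substituted carbon at oxygen path is favoured over the substituted carbon at carbon path, of the paths computed. As one figure, the barrier in electronic energy above the separated molecules at ωB97M-V/def2-TZVP//B3LYP-D3(BJ)/def2-SVP in the gas phase of the substituted carbon at oxygen path lies 6.3 kcal/mol below that of the substituted carbon at carbon path.

Next come the saddle points themselves, where a chemist wants to see how the new bonds are taking shape. Bond orders are Wiberg bond orders in the IAO basis, at B3LYP-D3(BJ)/def2-SVP. The optimised saddle point has C1-C7 at 2.14 Å and O8-C4 at 2.12 Å at the transition state of the substituted carbon at oxygen path. On the substituted carbon at carbon path the reacting atoms form a ring of five atoms. That saddle point has C1-C4 at 2.23 Å and O8-C7 at 1.98 Å at the transition state of the substituted carbon at carbon path. O8-C7 and C1-C4 are about equally far along at the transition state of the substituted carbon at carbon path.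

Where each saddle point stands along its path is the next thing to ask. The transition state is central in both paths. For the bond making on both paths at once, the two paths are about the same in the mean share of their change in bond order that the two forming bonds have made and the synchronicity, all at the transition state.

What does differ is the ring that comes out. The substituted carbon at oxygen path gives `C[C:4]1(C)[CH2:7][C@:1]2(C)CCC[N:2]2[O:8]1`, with O8 on C4 and the methylene C7 on C1. The substituted carbon at carbon path gives `C[C:4]1(C)[CH2:7][O:8][N:2]2CCC[C@:1]21C`, with C4 on C1 and the methylene C7 on O8. As drawn, the two products differ by one swap of the alkene's two ends. The reaction energy in electronic energy between the separate, relaxed molecules of the two sides at ωB97M-V/def2-TZVP//B3LYP-D3(BJ)/def2-SVP in the gas phase on the substituted carbon at carbon path, -24.8 kcal/mol, is higher than that on the substituted carbon at oxygen path, -31.7 kcal/mol.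

A second pair of barrier values stands beside these: the barrier in electronic energy above the separated molecules at B3LYP-D3(BJ)/def2-SVP in the gas phase on the substituted carbon at oxygen path, 10.5 kcal/mol, is lower than that on the substituted carbon at carbon path, 16.7 kcal/mol.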